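The structures in `Cl[C:2]#[N+:1][N-:5]c1ccccc1.Fc1c(F)c(F)c([C:3]#[CH:9])c(F)c1F>>Fc1c(F)c(F)c(-[c:3]2[c:2](Cl)[n:1][n:5](-c3ccccc3)[cH:9]2)c(F)c1F` put a chlorine on C2, a phenyl ring on N5, a pentafluorophenyl ring on C3 and a hydrogen on C9. The step drawn here, read from left to right, is a 1,3-dipolar cycloaddition of a nitrile imine to an alkyne. The new bonds C2-C3 and N5-C9 close a five-membered ring. In that ring N1 and N5 stand next to each other, C2 is joined to N1, C9 is joined to N5, and C3 links C2 to C9.

The forecaster reasoned that the chlorine on C2 would lower the frontier orbitals of the dipole and reduce its nucleophilicity. The phenyl ring on N5 should delocalise the dipole. Both effects should raise the barrier. The pentafluorophenyl ring on C3 should make the alkyne a good electrophilic partner. The forecaster judged the orientation drawn to be the electronically less favoured one for this dipole. It expected a barrier above the most favourable cases of this dipole type. The forecaster expected a downhill reaction because a high-energy dipole and a triple bond would become two sigma bonds and a ring with a conjugated phenyl on nitrogen.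

Unless the sentence names something else, read every energy as electronic energy at ωB97M-V/def2-TZVP on geometries from B3LYP-D3(BJ)/def2-SVP in the gas phase and every barrier as measured from the separated molecules. The calculation finds a 4.1 kcal/mol barrier in electronic energy above the separated molecules at ωB97M-V/def2-TZVP//B3LYP-D3(BJ)/def2-SVP in the gas phase. The blind forecast of 13.5 kcal/mol for the barrier in electronic energy above the separated molecules at ωB97M-V/def2-TZVP//B3LYP-D3(BJ)/def2-SVP in the gas phase lies 9.4 kcal/mol over the calculated value.

Zero-point energy brings a 4.5 kcal/mol barrier in electronic energy with zero-point energy above the separated molecules at ωB97M-V/def2-TZVP//B3LYP-D3(BJ)/def2-SVP in the gas phase. The enthalpy of activation is the difference in enthalpy between the saddle point and the starting molecules, which is the electronic energy plus the zero-point and thermal terms. Its value for this step is a 4.5 kcal/mol barrier in enthalpy above the separated molecules at ωB97M-V/def2-TZVP//B3LYP-D3(BJ)/def2-SVP in the gas phase. Free energy shows a 16.3 kcal/mol barrier in free energy (harmonic, 1 atm) above the separated molecules at ωB97M-V/def2-TZVP//B3LYP-D3(BJ)/def2-SVP in the gas phase. The low modes after Grimme yield an 18.4 kcal/mol barrier in free energy (low modes after Grimme, 1 atm) above the separated molecules at ωB97M-V/def2-TZVP//B3LYP-D3(BJ)/def2-SVP in the gas phase. The other standard state gives a 14.4 kcal/mol barrier in free energy (harmonic, 1 M) above the separated molecules at ωB97M-V/def2-TZVP//B3LYP-D3(BJ)/def2-SVP in the gas phase. Its counterpart for the low modes after Grimme is a 16.5 kcal/mol barrier in free energy (low modes after Grimme, 1 M) above the separated molecules at ωB97M-V/def2-TZVP//B3LYP-D3(BJ)/def2-SVP in the gas phase.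

Each value so far counts from the separated molecules. The two partners also form a complex, the minimum at the reactant end of the path. This second zero yields an 11.4 kcal/mol barrier in electronic energy above the complex of the two partners at ωB97M-V/def2-TZVP//B3LYP-D3(BJ)/def2-SVP in the gas phase. For free energy it yields a 12.5 kcal/mol barrier in free energy (harmonic, 1 atm) above the complex of the two partners at ωB97M-V/def2-TZVP//B3LYP-D3(BJ)/def2-SVP in the gas phase.

The step leads to the product `Fc1c(F)c(F)c(-c2cn(-c3ccccc3)nc2Cl)c(F)c1F`. The step has a -117.7 kcal/mol reaction energy in electronic energy between the separate, relaxed molecules of the two sides at ωB97M-V/def2-TZVP//B3LYP-D3(BJ)/def2-SVP in the gas phase. The blind forecast of -76.0 kcal/mol for the reaction energy in electronic energy between the separate, relaxed molecules of the two sides at ωB97M-V/def2-TZVP//B3LYP-D3(BJ)/def2-SVP in the gas phase lies 41.7 kcal/mol over the calculated value. The path has a -110.5 kcal/mol reaction energy in electronic energy between the minima at the two ends of the path at ωB97M-V/def2-TZVP//B3LYP-D3(BJ)/def2-SVP in the gas phase. Its counterpart is a -104.4 kcal/mol reaction energy in electronic energy between the minima at the two ends of the path at B3LYP-D3(BJ)/def2-SVP in the gas phase.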